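`O=C(N(C[CH:7]=[CH2:9])c1[c:4]c(c(c(c1)C(=O)C)O)NC(=O)c1nn[nH]n1)C`

Look at the groups around C4 in `O=C(N(C[CH:7]=[CH2:9])c1[c:4]c(c(c(c1)C(=O)C)O)NC(=O)c1nn[nH]n1)C>>O=C(N1c2cc(c(O)c([c:4]2[CH2:9][CH:7]C1)NC(c1n[nH]nn1)=O)C(=O)C)C`. C4 is a ring carbon with no hydrogen and an open valence. One neighbouring ring carbon bears a nitrogen that carries an acetyl group and the allyl chain. The other neighbouring ring carbon bears the nitrogen of a second amide, whose carbonyl carbon joins a tetrazole ring. Elsewhere on the benzene ring stand a hydroxyl group and an acetyl group. On the chain, C7 is the inner alkene carbon, joined to the methylene on nitrogen, and C9 is the terminal methylene.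

Which bonds change? C9-C4 forms, joining the terminal alkene carbon to the ring. Nothing breaks as drawn. C9-C7 becomes single, and in the product the open valence sits on C7. In kind, the step is a six-membered ring closure by an aryl radical on an allyl group.

How far apart are C9 and C4 in the transition structure, and how much has the alkene bond stretched there? The optimised structure shows C9-C4 measuring 2.35 Å at the saddle and C9-C7 measuring 1.35 Å in the transition structure. What do the two drawn sides offer for comparison? The reactant has C9-C7 at 1.33 Å at the start of the path. The product has a C9-C4 length of 1.51 Å in the path's last minimum and C9-C7 measuring 1.49 Å at the product end of the path.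

How high is the climb to that transition state, and where does the step finish? For the energies, gas-phase electronic energy is meant, counted from the starting minimum. The source of both geometries and energies is OrbMol v2, a neural network potential. The computation finds a barrier of 2.4 kcal/mol. The step as a whole carries a -39.4 kcal/mol reaction energy, between the minima at either end. The barrier belongs to one initial conformer. The potential was fitted to ωB97M-V with def2-TZVPD.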